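I start with the bonds that form and break. `[Rh+2:5]<-1<-2<-3<-4(<-[c-]5([c]4(C)[c]3([c]1(C)[c]52C)C)C)(<-[n:1]1c(nc(cc1C(F)(F)F)Nc1cccc(c1)OC)-c1[cH:4]cccc1)[O:2]C(C(C)(C)C)=[O:6]>>[Rh+2:5]<-1<-2<-3<-4<-5([c:4]6ccccc6-c6nc(Nc7cccc(c7)OC)cc(C(F)(F)F)[n:1]56)(<-[c]5(C)[c-]4(C)[c]1([c]2(C)[c]35C)C)<-[O:2]=C(C(C)(C)C)[OH:6]` In the drawing Rh5-C4 and H4-O6 form while C4-H4 breaks. Arrows in the drawing mark atoms through which ligands lend electrons to the metal, and arrows from neighbouring carbons stand for one side-on hold. The step is a carbon-hydrogen cleavage at rhodium in which a bound carboxylate takes the hydrogen. I note where my figures come from. A neural network potential named OrbMol v2 yielded the structures and energies. Now I read what sits on the metal. In the starting complex Rh5 carries pentamethylcyclopentadienyl and pivalate. The pyrimidine sits on Rh5 through N1. A trifluoromethyl group stands on the carbon beside N1. The aryl ring with C4 and H4 hangs on the other carbon beside N1. A methoxyphenylamino group sits on the far side of the pyrimidine. At the start C4 touches Rh5, though no bond is drawn. The pivalate holds Rh5 through O2 and leaves O6 unattached. The system is a singly charged cation, computed without a counterion.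

The forecaster had the drawing, the type of step and a note on the start, and no number. It took the cationic rhodium under the methylated ring for a strong acceptor of the aryl carbon, and it judged the free oxygen O6 a good base, helped a little by the tert-butyl group. With C4 already touching Rh5, it reasoned that much of the cost of bringing the arene in and displacing the second carboxylate arm had been paid, leaving a modest barrier for a concerted transfer. It read N1 as a weak donor beside the trifluoromethyl group, which also pressed on the methylated ring, yet the electron-poor heteroaryl group made the ortho hydrogen a little more acidic, and it let these effects cancel. For the product it pictured a strong Rh5-C4 bond with the neutral acid held through O2, and it settled on a mild release of energy. It placed the saddle late in metal-carbon bonding, with H4 about midway in transfer.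

Now the calculation, and the geometry comes first. Where does the metal stand along the path? Rh5-C4 is 2.60 Å in the reactant form, 2.23 Å at the saddle and 2.03 Å in the product form. What happens to the hydrogen as it leaves? In the reactant form C4-H4 is 1.10 Å, at the saddle point 1.31 Å. And where does it arrive? At the transition state H4-O6 is 1.34 Å, in the product form 0.98 Å. Does the pivalate let go of the metal? Rh5-O2 reads 2.09 Å at the saddle, against 2.04 Å in the reactant form and 2.16 Å in the product form. How is the hydrogen carried across? The angle C4-H4-O6 measures 166° at the saddle. What does the forming ring do at the metal? The angle N1-Rh5-C4 goes from 76° in the transition state to 78° in the product form. I hold the forecast against these lengths. For Rh5-C4 at the saddle the guess was 2.20 Å, 0.03 Å too short. The forecast of 1.36 Å for C4-H4 in the transition state ended up 0.05 Å too long.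

Now the energies. OrbMol v2 approximates ωB97M-V/def2-TZVPD; a small network trained at this level on like steps corrected its electronic energies. Electronic energies include no zero-point energy, while a hydrogen moves in this step. The measure is gas-phase electronic energy, from the starting form. The path passes through a saddle point 5.7 kcal/mol above the start. The path was traced from one starting conformer. The barrier counts from the form with one free carboxylate arm, not from the chelate. The guess of 10.5 kcal/mol for the barrier turned out 4.8 kcal/mol too high. From the top I also read a barrier of 17.5 kcal/mol for the way back. The end lies 11.8 kcal/mol below the start. For end minus start the forecast stood at -4.0 kcal/mol, 7.8 kcal/mol too high.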